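How high is the barrier when this ketone takes up hydrogen from an iridium complex? Here is the step, a chlorinated thiochromanone meeting an iridium hydride catalyst: `Clc1ccc2c(c1)[C:5](=[O:3])CCS2.[IrH+:7]<-1<-2<-3<-45(<-[NH2:1]CC[N:6]5S(=O)(=O)C)<-[c]5(C)[c]4([c-]3(C)[c]2(C)[c]51C)C>>Clc1ccc2c(c1)[C@@H:5]([OH:3])CCS2.[Ir+:7]<-1<-2<-3<-45(<-[c]6([c-]1([c]4([c]2(C)[c]63C)C)C)C)[N:6](S(=O)(=O)C)CC[NH:1]5`

Behind both geometries and energies stands OrbMol v2, which is a neural network potential. On the ketone side, C5 carries O3 as a carbonyl, and C5 sits in a sulfur ring fused to a chlorinated benzene ring. In the starting complex Ir7 carries pentamethylcyclopentadienyl and a mesylated ethylenediamine. N1 and N6 both bond to Ir7, with an ethylene bridge between them. Ir7 also carries the hydride H7, and N1 carries its hydrogen H1. The charges drawn on the metal and on its ring cancel, and the complex is neutral. What happens here is the reduction of a carbonyl group by an iridium hydride and the amine bound beside it. As the drawing has it, C5-H7 and O3-H1 form while Ir7-H7 and N1-H1 break.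

The drawing leaves some things open. Do the partners stay together as one unit? How does the ketone sit against the catalyst? How far along are the moving hydrogens at the top of the path? The two drawn molecules form one complex at the start and at the end. The aromatic ring on C5 points away from the ring ligand of Ir7, and the opposite arrangement was not computed.

Take the bonds that break first. Ir7-H7 is 1.60 Å in the reactant form and 1.92 Å in the transition structure. In the reactant form N1-H1 is 1.02 Å, at the saddle point 1.18 Å. The carbonyl changes along the way. O3-C5 is 1.22 Å in the reactant form, 1.33 Å at the saddle point and 1.42 Å in the product form. The nitrogens on the metal follow. Ir7-N1 passes from 2.15 Å through 2.09 Å at the saddle point to 1.92 Å. In the reactant form Ir7-N6 is 2.10 Å, at the transition state 2.07 Å, in the product form 2.06 Å.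

Now the hydrogens in flight. At the transition state the hydride lies nearer to carbon than to the metal but still bridges both, and the proton is on the move. At the transition state C5-H7 is 1.23 Å, in the product form 1.09 Å. Does the proton travel in a straight line? The angle N1-H1-O3 is 166° at the saddle point. No length is given for O3-H1 in the transition state, where the method is less certain. In the product form O3-H1 comes to 0.97 Å.

What does the step cost? OrbMol v2 imitates ωB97M-V/def2-TZVPD; a small network trained at this level on similar steps corrected the electronic energies. The electronic energies contain no zero-point energy, and a hydrogen moves in this step. The measure is gas-phase electronic energy, from the starting minimum. This step carries an activation barrier of 21.7 kcal/mol. Only one starting conformer and arrangement of the partners was followed. The step ends 5.0 kcal/mol above its start. The earlier and later steps of the cycle were left out.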